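Read the groups at the reacting atoms straight from the drawing: `Brc1ccc([C:3]([CH:6]=[CH2:1])=[N+:5]=[N-:9])cc1>>Brc1ccc([C:3]2=[CH:6][CH2:1][N:9]=[N:5]2)cc1`. As drawn, from left to right, this step is a 1,5-electrocyclisation of a vinyldiazo compound to a 3H-pyrazole.

What do you see on C3? Three groups: a phenyl ring carrying bromine para to C3, the vinyl group attached through C6, and the diazo group attached through N5. That leaves C3 with no hydrogen. C6 bears one hydrogen and links C3 to the methylene end, C1. What sits on C1? Two hydrogens, and C6 is its one heavy neighbour. Now take the diazo group. N5 is the inner nitrogen, with a formal positive charge, and N9 is the outer one, with a formal negative charge. N9 carries no substituent at all.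

Follow the chain of five atoms: C1, C6, C3, N5, N9. You have a methylene carbon at one end and a bare nitrogen at the other. Which bond has to form? Join those two ends: C1-N9 forms. What must happen along the chain? C1-C6, drawn double in the reactant, drops to a single bond. C6-C3, drawn single in the reactant, rises to a double bond. C3-N5, drawn double in the reactant, drops to a single bond. And N5-N9? It is drawn double on both sides, so the drawing names no change there. Does any bond break? None does: the five atoms stay linked.

What is new in the product is a five-membered ring, closed by the C1-N9 bond, and it carries no formal charges. The bromophenyl ring remains on C3, which is now a ring atom, and C1 keeps its two hydrogens.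

On geometries from B3LYP-D3(BJ)/def2-SVP throughout: electronic energies in the gas phase, with barriers from the reactant at its lowest located minimum. The barrier of this step: 23.7 kcal/mol at B3LYP-D3(BJ)/def2-SVP; 24.6 kcal/mol at ωB97M-V/def2-TZVP; the move, +0.9 kcal/mol. Its class, 54 steps computed alike, has a median of +0.5 kcal/mol for that change, with eight of ten from -0.5 kcal/mol to +1.0 kcal/mol: this step lies inside that span. A small median move, +0.5 kcal/mol: on a next step of this class computed alike allow for 1.0 kcal/mol around the barrier at B3LYP-D3(BJ)/def2-SVP with the median added: so near the sum came to the barrier at ωB97M-V/def2-TZVP in eight of ten or more of these steps. For this step too the sum came within the allowance: 24.2 kcal/mol, 0.4 kcal/mol from its barrier at ωB97M-V/def2-TZVP.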